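Given `C[SiH:7](C)[O:5]/[CH:9]=[CH:4]\[CH:2]=[N:3]\C1OCCO1>>C[SiH:7](C)[N:3](C1OCCO1)/[CH:2]=[CH:4]\[CH:9]=[O:5]`, what does the transition state look like, and how high is the barrier?

On seeing these structures the forecaster thought that the imine nitrogen N3 could reach back along the chain toward silicon. The forecaster reasoned that a cis arrangement of both double bonds would allow that reach, but it was mistaken about the imine: only C4-C9 is cis, and N3-C2 is drawn trans.

Let us read the drawing alongside that thought. In the reactant O5 carries Si7, and Si7 also bears two methyl groups and a hydrogen. The chain runs from O5 through C9, C4 and C2 to N3, and N3 bears a carbon of the dioxolane ring. On going to the product, N3-Si7 forms and O5-Si7 breaks. C9-O5 and C2-C4 rise to double bonds, while N3-C2 and C4-C9 drop to single bonds.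

The step drawn here, read from left to right, is a 1,5-shift of a silyl group from oxygen to nitrogen.

The forecaster pictured silicon as a hypervalent centre bridging the two heteroatoms. The forecaster reasoned that silicon would tolerate a fifth partner easily. The two methyl groups and the hydrogen should add little resistance at silicon. The forecaster thought the dioxolanyl substituent would make the nitrogen lone pair a little less nucleophilic, and it expected the barrier to sit somewhat above that of a simple alkyl-substituted nitrogen. Both silicon bonds should be stretched beyond their normal lengths to a comparable degree. The forecaster expected the forming N3-Si7 to be slightly longer than the breaking O5-Si7. The transition state should therefore lie near the middle of the path.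

Now we can turn to the calculation. The saddle point on this path has a single imaginary frequency of 116i cm-1.

Take the new bond on nitrogen. The finished bond comes to an N3-Si7 distance of 1.84 Å at the product end of the path, set against an N3-Si7 distance of 2.10 Å at the transition state. The forecast of 2.05 Å for N3-Si7 is 0.05 Å shorter than the calculated value and counts as a hit.

The bond on oxygen starts from an O5-Si7 distance of 1.72 Å at the reactant end of the path and stands as an O5-Si7 distance of 1.85 Å at the transition state. The forecast of 1.95 Å for O5-Si7 is 0.10 Å longer than the calculated value and counts as a hit.

Lengths give one view of the saddle point, and electron counts give another. By bond order is meant the Wiberg bond order in the IAO basis, by charge the IAO charge, at B3LYP-D3(BJ)/def2-SVP. The two silicon contacts show N3-Si7 with a bond order of 0.44 at the transition state and O5-Si7 with a bond order of 0.51. The two bonds that end up double show C2-C4 with a bond order of 1.28 and C9-O5 with a bond order of 1.33. The two that end up single show N3-C2 with a bond order of 1.58 and C4-C9 with a bond order of 1.49.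

How far along is the saddle point? Measured between the ends of the path, N3-Si7 has covered 56% of the way to its product bond order, while O5-Si7 has covered 30% of the way to its product bond order. On average the two forming and breaking bonds stand at 43% of their change in bond order, and the calculation has a synchronicity of 0.70 at the transition state. The blind forecast that the transition state would be central holds: the saddle point is central. Bond by bond, at the transition state, O5-Si7 is less advanced than N3-Si7. Turning to the motion across the saddle, N3-Si7 makes up 74% of the stretching of the two forming and breaking bonds in the imaginary mode, and O5-Si7 makes up 26% of the stretching of the two forming and breaking bonds in the imaginary mode.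

What of the atoms themselves? The oxygen pairs a charge of -0.53 e on O5 at the reactant end of the path with a charge of -0.48 e on O5 at the transition state. The silicon pairs a charge of 1.15 e on Si7 at the reactant end of the path with a charge of 1.09 e on Si7 at the transition state. The nitrogen pairs a charge of -0.33 e on N3 at the reactant end of the path with a charge of -0.32 e on N3 at the transition state.

That leaves the energies, which answer the second half of your question. Energies are given in electronic energy at ωB97X-D/def2-SVP//B3LYP-D3(BJ)/def2-SVP in the gas phase, unless something else is named, and a barrier is counted from the reactant at its lowest located minimum. The overall shift comes with a reaction energy of -2.5 kcal/mol in electronic energy between the separate, relaxed molecules of the two sides at ωB97X-D/def2-SVP//B3LYP-D3(BJ)/def2-SVP in the gas phase.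

A continuum around the molecule is a further matter. Going from the gas phase to the SMD (solvation model based on density) continuum model of acetonitrile at B3LYP-D3(BJ)/def2-SVP, in electronic energy, lowers the barrier, counted from the reactant at its lowest located minimum, by 1.3 kcal/mol. Going from the gas phase to the SMD (solvation model based on density) continuum model of toluene at B3LYP-D3(BJ)/def2-SVP, in electronic energy, moves the barrier, counted from the reactant at its lowest located minimum, by 0.5 kcal/mol, which counts as about the same.

For the height itself, on the geometries optimised at B3LYP-D3(BJ)/def2-SVP, the saddle point's and those of the minima on both sides, the barrier in electronic energy above the reactant at its lowest located minimum in the gas phase comes to 5.1 kcal/mol at B3LYP-D3(BJ)/def2-SVP, 6.1 kcal/mol at B3LYP-D3(BJ)/def2-TZVP, 3.0 kcal/mol at PBE0-D3(BJ)/def2-SVP, 6.3 kcal/mol at ωB97X-D/6-311+G(d,p) and 5.3 kcal/mol at ωB97X-D/def2-SVP. The blind forecast of 26.0 kcal/mol for the barrier in electronic energy above the reactant at its lowest located minimum at ωB97X-D/def2-SVP//B3LYP-D3(BJ)/def2-SVP in the gas phase lies 20.7 kcal/mol over the calculated value.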